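`C[CH:6]=[C:2]=O.CC[CH:1]=[O:8]>>CC[C@@H:1]1[C@H:6](C)[C:2](=O)[O:8]1`

`O=[C:2]=[CH:6]F.CC[CH:1]=[O:8]>>CC[C@@H:1]1[C@H:6](F)[C:2](=O)[O:8]1`

The two reactions drawn here belong to one class: read from left to right, each is a [2+2] cycloaddition of a ketene with a carbonyl compound to a beta-lactone.

Same in the methyl member and the fluoro member: the carbonyl partner is propanal, `CC[CH:1]=[O:8]`, with C1 as its carbonyl carbon, O8 as its carbonyl oxygen and an ethyl group on C1. Same ketene skeleton too: C2 is the central carbon, double-bonded to C6 and to an oxygen of its own, and C6 carries one hydrogen. Both members form two bonds: C6-C1 forms and C2-O8 forms. C6-C2 drops to a single bond, and C1-O8 drops to a single bond; no atom leaves. The one change is the group on C6, an atom that takes on a new bond: the methyl member has a methyl group there, the fluoro member a fluorine atom. Each product is a four-membered ring of three carbons and one oxygen. In it, C2 keeps its outer carbonyl oxygen and is bonded to O8, C1 bears the ethyl group, and C6 bears the methyl group or the fluorine atom.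

The zero of both barriers is the separated molecules; which barrier is the lower is said only for gaps over 1.0 kcal/mol; one set of geometries, from B3LYP-D3(BJ)/def2-SVP, serves both levels; the numbers compared are electronic energies in the gas phase. At M06-2X/def2-TZVP one finds a barrier of 24.7 kcal/mol for the methyl member and of 19.0 kcal/mol for the fluoro member, a gap of 5.7 kcal/mol with the fluoro member as the lower. For the methyl member the barrier at ωB97M-V/def2-TZVP is 23.8 kcal/mol, for the fluoro member it is 19.1 kcal/mol; the gap is 4.7 kcal/mol, and the lower barrier is the fluoro member's. Between M06-2X/def2-TZVP and ωB97M-V/def2-TZVP the two barriers move by -0.9 kcal/mol (the methyl member) and +0.1 kcal/mol (the fluoro member); the gap between the two, counted as the fluoro member's barrier less the methyl member's, changes from -5.7 kcal/mol to -4.7 kcal/mol, by 1.0 kcal/mol. Taking the counted pairs of the class together, 461 pairs of 357 reactions, a single barrier moves by a median of 1.0 kcal/mol, the gap of a pair by a median of 0.2 kcal/mol, signs left aside; eight of ten gaps keep within 0.6 kcal/mol; among the 335 pairs with a called gap at M06-2X/def2-TZVP the order is the same at ωB97M-V/def2-TZVP for 322, the other way round for none and too close to call for 13; this pair is among those counted. For a further pair of this class, the gap at ωB97M-V/def2-TZVP is estimated as the gap at M06-2X/def2-TZVP, plus or minus 0.6 kcal/mol in eight cases of ten; a barrier by itself moves by 1.0 kcal/mol in the median, at least twice as far as a gap (0.2 kcal/mol); these numbers are on the change of level alone, not on how true either level is. With 1.0 kcal/mol, the move of this pair's gap lies beyond the 0.6 kcal/mol that eight of ten keep; the order of the two holds, with the fluoro member the lower at M06-2X/def2-TZVP as at ωB97M-V/def2-TZVP.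

How often such an estimate holds was counted on some computed cases of the class; for further cases it may hold less often.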